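Start with what the drawing of `[OH:4][CH2:2][CH2:6][CH:3]=[O:5]` shows. A chain of three carbons carries a hydroxyl group at one end and an aldehyde at the other. The hydroxyl oxygen O4 sits on the methylene carbon C2 and holds the hydrogen H4. C2 is joined to a second methylene carbon, C6, and C6 is joined to the aldehyde carbon C3, which bears the carbonyl oxygen O5. The products are the enol `C=CO` and formaldehyde, `C=O`.

To get there, O4-H4 breaks and O5-H4 forms, so the hydrogen changes oxygens. C2-C6 breaks, which cuts the chain into two molecules. O4-C2 rises to a double bond, C6-C3 rises to a double bond, and C3-O5 drops to a single bond. Counting H4, O4, C2, C6, C3 and O5, the reacting atoms make a ring of six at the transition state.

What would one expect from the structures alone? The forecaster reasoned that no charged intermediate is needed, so the whole change should be a single passage over one transition state with a smooth profile. It reasoned that the hydrogen moves between two oxygens lying close to each other, so loss of the old bond to hydrogen and gain of the new one should advance in step. The forecaster thought that the cleavage of the carbon-carbon bond would be the costly part, with only the two new double bonds to pay for it. The forecaster judged that splitting into two small molecules, one of them an enol, should cost energy, so the transition state should come late. It expected the barrier to be demanding.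

Before following the path, two conventions: the level is B3LYP-D3(BJ)/def2-SVP in the gas phase and the energies are given in electronic energy, unless something else is named; a barrier is counted from the minimum at the reactant end of the path. Also, by bond order is meant the Wiberg bond order in the IAO basis.

The place to look near the reactant end is the position of H4 between its two oxygens, alongside the carbon-carbon bond that has to go: 25% into the stretch of the path in which the bonds change, the electronic energy at B3LYP-D3(BJ)/def2-SVP in the gas phase stands at 13.6 kcal/mol above the minimum at the reactant end of the path; O5-H4 is 1.58 Å long (bond order 0.13), O4-H4 is 0.99 Å long (0.74), C2-C6 is 1.75 Å long (0.86).

Next comes the top of the path. The calculation gives a barrier of 35.5 kcal/mol in electronic energy above the minimum at the reactant end of the path at B3LYP-D3(BJ)/def2-SVP in the gas phase. On the same geometries the calculation also gives a barrier of 40.3 kcal/mol in electronic energy above the minimum at the reactant end of the path at ωB97M-V/def2-TZVP//B3LYP-D3(BJ)/def2-SVP in the gas phase. On the height, the blind forecast of 38.0 kcal/mol for the barrier in electronic energy above the minimum at the reactant end of the path at B3LYP-D3(BJ)/def2-SVP in the gas phase came out 2.5 kcal/mol too high.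

Where on the path does that top lie? The calculation says that the transition state comes at 57% of the stretch of the path in which the bonds change. On the position, the blind forecast that the transition state would be late holds: judged by how far the bond changes have come, the transition state is late. For the hydrogen itself, at the transition state, O4-H4 and O5-H4 are about equally far along.

Beyond the top, the same three bonds are worth another look, now on the product side, where the hydrogen and the two carbon fragments stand like this: 75% into the stretch of the path in which the bonds change, the electronic energy at B3LYP-D3(BJ)/def2-SVP in the gas phase stands at 32.5 kcal/mol above the minimum at the reactant end of the path; O5-H4 is 1.00 Å long (bond order 0.70), O4-H4 is 1.56 Å long (0.16), C2-C6 is 2.26 Å long (0.22).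

Do the two bonds to hydrogen change one after the other along the way? The calculation finds that O5-H4 reaches half of its change at 53% of the stretch of the path in which the bonds change, and that O4-H4 reaches half of its change at 53% of that stretch. For the carbon-carbon bond, C2-C6 reaches half of its change at 54% of that stretch. On the sequence, the blind forecast that the two bonds would change together along the path is left without a verdict here.

That leaves the question of how many stages the path has. On the shape of the path, the forecast that the path would run in one stage holds: along the path the bonds change in one stage.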